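Start with the left-hand side. In `FC(F)[C:7]#[N+:5][S-:9]`, C7 carries a difluoromethyl group and is triply bonded to N5; N5 bears the formal positive charge and is joined to S9, which bears the formal negative charge and has N5 as its single neighbour. In `Cc1ccc(S(=O)(=O)[C:2]#[N:8])cc1`, C2 carries a sulfonyl group, which in turn holds a benzene ring with a methyl group on it, and C2 is triply bonded to N8, which has C2 as its single neighbour.

The right-hand side is `Cc1ccc(S(=O)(=O)[c:2]2[s:9][n:5][c:7](C(F)F)[n:8]2)cc1`, which holds a five-membered ring. Going round that ring one meets C2, S9, N5, C7 and N8. Two bonds form, C7-N8 and S9-C2: the carbon end of one molecule meets the nitrogen end of the other, and the sulfur end meets the carbon that bears the sulfonyl group. C7-N5 and N8-C2 are drawn as triple bonds on the left, and both stand in the ring on the right. The difluoromethyl group stays on C7 and the sulfonyl group stays on C2.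

The step drawn here, read from left to right, is a 1,3-dipolar cycloaddition of a nitrile sulfide to a nitrile.

For what comes next, barriers are counted from the complex of the two partners; unless something else is named they are given in electronic energy, in the gas phase, at B3LYP-D3(BJ)/def2-SVP. In the same way, by bond order is meant the Wiberg bond order in the IAO basis.

How far apart do C7 and N8 stand, and S9 and C2, at the opening of the stretch in which the bonds change? In the calculation, 2% into the stretch of the path in which the bonds change, the electronic energy at B3LYP-D3(BJ)/def2-SVP in the gas phase stands at 3.3 kcal/mol above the complex of the two partners; C7-N8 is 2.71 Å long (bond order 0.04), S9-C2 is 2.80 Å long (0.10).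

Where on the path does the transition state lie? The transition state comes at 34% of the stretch of the path in which the bonds change.

How far have the two forming bonds changed at that transition state? The two forming bonds have made 18% of their change in bond order at the transition state, on average: by that measure (under 40% early, over 60% late) it is early; where it lies on the way, in per cent of the stretch, is another measure.

How high does that transition state stand? The calculation finds a barrier in electronic energy above the complex of the two partners at B3LYP-D3(BJ)/def2-SVP in the gas phase that comes to 5.6 kcal/mol. Beside it stands a barrier in electronic energy above the complex of the two partners at ωB97M-V/def2-TZVP//B3LYP-D3(BJ)/def2-SVP in the gas phase that comes to 7.7 kcal/mol.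

What are the lengths and bond orders of C7-N8 and S9-C2 on the far side of the transition state? 73% into the stretch of the path in which the bonds change, the electronic energy at B3LYP-D3(BJ)/def2-SVP in the gas phase stands at 17.1 kcal/mol below the complex of the two partners; C7-N8 is 1.71 Å long (bond order 0.82), S9-C2 is 2.10 Å long (0.78). At 73% of that stretch the path is not yet at its end: the energy there lies 38.7 kcal/mol above the minimum at the product end of the path. The calculation arrives at a -55.8 kcal/mol reaction energy in electronic energy between the minima at the two ends of the path at B3LYP-D3(BJ)/def2-SVP in the gas phase.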